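I start with what stays the same on both sides. Every bond survives, and the aryl ether, the fused ring system and the chlorophenyl group all keep their connections. Here is the molecule: `c1c(ccc(O[CH2:7][C:4]2([OH:1])[CH2:8][CH2:3][O:2][CH2:5][CH2:6]2)c1OC)-n1cnc2c(sc(-c3ccc(cc3)Cl)c2)c1=O`. I read the moving part off it: the ring C8-C3-O2-C5-C6-C4. C3 and C5 flank O2, C6 and C8 flank C4, and O2 sits across the ring from C4. C4 carries the hydroxyl O1 and the methylene C7. The step is a tetrahydropyran ring passing out of its chair. C7 leads through an ether oxygen to the aryl ring, and I keep that tail apart from the moving atoms. The geometries and energies are those of OrbMol v2 (a neural network potential). I fix the start first. The chair is the one in which C7 on C4 is axial and O1 on C4 is equatorial. A chair with an axial group need not be the lower of the ring's two chairs.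

The forecaster began from the bare tetrahydropyran ring and judged it a little softer than cyclohexane, with its shorter carbon–oxygen bonds and no hydrogens on O2. It saw the axial C7 methylene and its aryloxy tail pressing on the axial hydrogens at C3 and C5, and reasoned that leaving the chair would ease that strain and take a little off both the barrier and the end point. The geminal pair at C4 seemed to pinch the ring angle there and flatten the chair a touch, which helped the distortion along. The contact between the hydroxyl O1 and the ether oxygen on C7 looked able to survive throughout and cancel out. In the twist-boat the hydroxyl might lean across toward O2, a weak gas-phase gain that would pull the end point down a little further than the barrier. The distant aromatic system was treated as a spectator, apart from faint dispersion effects. It settled on a barrier a little under that of the parent ring and an end point some way above the start.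

Now I turn to the calculation. From the chair the ring passes to a twist-boat. I follow the ring through the step. The ring's puckering amplitude is 0.54 Å in the chair, 0.58 Å in the transition structure and 0.74 Å in the twist-boat. The potential mimics ωB97M-V with def2-TZVPD. I go to the energies now, and I set each number beside the forecast. Gas-phase electronic energy is meant, measured from the first minimum. This step has a barrier of 8.0 kcal/mol. The barrier belongs to one starting conformer. For the barrier the forecast came to 9.8 kcal/mol, 1.8 kcal/mol too high. The step ends 3.5 kcal/mol above its start. The twist-boat then faces a return barrier of 4.5 kcal/mol. On end minus start the forecaster named 4.5 kcal/mol, which is 1.0 kcal/mol too high. The step ends short of the other chair, which was not computed.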